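`CCOC(=O)[C@@H]1[C@@H](C)[C@@H:6]2[C:8](=O)[O:4][C@H:3]1[CH:2]=[CH:5]2>>O=[C:8]=[O:4].CCOC(=O)[C@@H]1[C@@H](C)[CH:6]=[CH:5][CH:2]=[CH:3]1`

`CC(=O)OC[C@H]1[C@H](C)[C@H:6]2[C:8](=O)[O:4][C@@H:3]1[CH:2]=[CH:5]2>>O=[C:8]=[O:4].CC(=O)OC[C@H]1[C@H](C)[CH:6]=[CH:5][CH:2]=[CH:3]1`

Taken from left to right as drawn, each of the two reactions is a retro-Diels-Alder loss of carbon dioxide from the bicyclic adduct of a 2-pyrone and an alkene.

The left-hand side of both the ethoxycarbonyl member and the acetoxymethyl member is a single bicyclic lactone. Its bridgeheads, C3 and C6, are linked by three bridges: the lactone unit of C8 and O4, the alkene carbons C2 and C5, and two saturated ring carbons. The right-hand side of each member holds two molecules: carbon dioxide, built from C8, O4 and the carbonyl oxygen on C8, and a six-membered carbocycle made up of C3, C2, C5, C6 and the two saturated ring carbons. Two bonds break, C6-C8 and C3-O4. C6-C5 and C2-C3 each rise to a double bond, and O4-C8 rises to a double bond in carbon dioxide. C5-C2 drops to a single bond. The one group that is changed stands on the saturated ring carbon bonded to C3: the ethoxycarbonyl member carries an ester group there, attached through its carbonyl carbon, and the acetoxymethyl member carries an acetate oxygen on a methylene, attached through the methylene carbon. On the left-hand side, this ring carbon is next to the bridgehead C3. On the right-hand side, the group stands on that ring carbon of the carbocycle, next to C3 as an end of the new C2-C3 double bond. The group itself ends up in the carbocycle and has no share in the carbon dioxide.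

Right-hand side less left-hand side, taken between the separate, relaxed molecules of the two sides: that is either member's reaction energy; two reaction energies within 1.0 kcal/mol of each other are too close to call; otherwise the more negative one is named as the lower; neither kind of energy has structures of its own: structures and harmonic frequencies are those of B3LYP-D3(BJ)/def2-SVP; the reaction energies compared come from the single level B3LYP-D3(BJ)/def2-SVP, for the gas phase; free energy is meant at 298.15 K, with each molecule as an ideal gas at 1 atm; where one molecule becomes two, vibration is traded for the free motion of a further molecule, and the entropy so gained puts the reaction energy in free energy below the electronic one.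

The reaction energies in electronic energy are -2.3 kcal/mol (the ethoxycarbonyl member) and -0.3 kcal/mol (the acetoxymethyl member), so that the ethoxycarbonyl member lies 2.0 kcal/mol lower.

In free energy the reaction energy of the ethoxycarbonyl member is -17.5 kcal/mol and that of the acetoxymethyl member -17.0 kcal/mol: a difference of 0.5 kcal/mol, too close to call.

The difference, the acetoxymethyl member's reaction energy less the ethoxycarbonyl member's, is what a formal exchange would cost or give: the acetoxymethyl member's reaction forwards together with the ethoxycarbonyl member's backwards.

The step from electronic energy to free energy changes the reaction energy of the ethoxycarbonyl member by -15.2 kcal/mol and that of the acetoxymethyl member by -16.7 kcal/mol; the difference between the two changes by 1.5 kcal/mol, from +2.0 kcal/mol to +0.5 kcal/mol.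

For 107 counted pairs from 109 reactions of the class, the median shift of a reaction energy is 15.3 kcal/mol in size, the median change of a difference 0.3 kcal/mol; eight in ten differences change by 0.8 kcal/mol or less; 50 pairs can be ranked in electronic energy, and in free energy the ranking is unchanged in 47, reversed in none and lost, as too close, in 3; this pair is one of the pairs counted for the class.

For one more pair from the class, take the difference in free energy to be its value in electronic energy: within 0.8 kcal/mol of that value eight times out of ten; of the 50 ranked pairs the ranking survives in 47; a difference changes by 0.3 kcal/mol in the median, a reaction energy on its own shifts by 15.3 kcal/mol: at least twice as much; agreement between the two settings is counted; the accuracy of the harmonic treatment is a separate matter.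

This pair: a change of 1.5 kcal/mol in the difference, outside the 0.8 kcal/mol that covers eight pairs in ten; the ethoxycarbonyl member lies lower in electronic energy, while in free energy no lower member can be named.

How often such an estimate holds was counted on some computed cases of the class; for further cases it may hold less often.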